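`C1CC12[CH:2]=[CH:8][CH:5]=[CH:6]2.C1CC1[CH:4]=[S:7]`

The one change between the two reactions is the group on C4: a cyclopropyl group in one member, a phenyl group in the other. The cyclopropyl member is drawn as `C1CC12[CH:2]=[CH:8][CH:5]=[CH:6]2.C1CC1[CH:4]=[S:7]>>C1CC1[C@H:4]1[C@@H:2]2C3(CC3)[C@@H:6]([CH:5]=[CH:8]2)[S:7]1`. The phenyl member has the same diene, `[CH:8]1=[CH:2]C2([CH:6]=[CH:5]1)CC2`, with `[S:7]=[CH:4]c1ccccc1` as its partner in place of `[S:7]=[CH:4]C1CC1`. The diene is a five-membered ring whose saturated carbon, joined to both C2 and C6, also belongs to a three-membered ring. C2 and C6, the two ends of the diene, take the two new bonds, C2-C4 and C6-S7, in the same step. C2-C8 and C5-C6 drop to single bonds, C8-C5 rises to a double bond, and C4-S7 drops to a single bond. The varied group thus stands directly on a reacting atom: C4 is one end of a forming bond, and S7, its neighbour, is an end of the other.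

What does the exchange of groups do to the barrier? Does it touch the bond forming at C4, the bond forming at S7, or both? And where does the step end in each member?

What follows is electronic energy at ωB97M-V/def2-TZVP on geometries from B3LYP-D3(BJ)/def2-SVP in the gas phase, with each barrier counted from the separated molecules, wherever nothing else is named. As for the barrier, going from the cyclopropyl member to the phenyl member lowers the barrier in electronic energy above the separated molecules at ωB97M-V/def2-TZVP//B3LYP-D3(BJ)/def2-SVP in the gas phase by 3.0 kcal/mol, from 8.6 kcal/mol to 5.6 kcal/mol.

Now the transition state of each member. Each has its reacting atoms in a ring of six atoms and is endo, counted from the varied group. By bond order is meant the Wiberg bond order in the IAO basis, at B3LYP-D3(BJ)/def2-SVP. The bond to ask about next is C2-C4, which closes on the carbon bearing the varied group. Here the calculation places several measures side by side: the two members are about the same in the mean share of their change in bond order that the two forming bonds have made, the share of its change in bond order that C2-C4 has made and the synchronicity, all at the transition state.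

The remaining forming bond is C6-S7, which closes on the neighbour of C4. How far has it come in each member? For this bond, the share of its change in bond order that C6-S7 has made at the transition state of the phenyl member, 43%, is larger than that at the transition state of the cyclopropyl member, 36%.

The cyclopropyl member ends in `C1=C[C@H]2S[C@@H](C3CC3)[C@@H]1C21CC1`, the phenyl member in `C1=C[C@H]2[C@@H](c3ccccc3)S[C@@H]1C21CC1`. With both new bonds closed, the reaction energy in electronic energy between the separate, relaxed molecules of the two sides at ωB97M-V/def2-TZVP//B3LYP-D3(BJ)/def2-SVP in the gas phase for the cyclopropyl member, -27.1 kcal/mol, and that for the phenyl member, -26.6 kcal/mol, are about the same.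

A second pair of barrier values comes with the optimised geometries themselves: the barrier in electronic energy above the separated molecules at B3LYP-D3(BJ)/def2-SVP in the gas phase for the phenyl member, 1.3 kcal/mol, is lower than that for the cyclopropyl member, 3.6 kcal/mol.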